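`C[C-:7]([CH:2]=[CH2:8])[N+:3]#[C:4]C`

A methyl group sits on C7 and a second one on C4 in the step as drawn: `C[C-:7]([CH:2]=[CH2:8])[N+:3]#[C:4]C>>C[C:7]1=[CH:2][CH2:8][C:4](C)=[N:3]1`. C7 is the carbanion carbon, and besides its methyl group it carries a vinyl group made up of C2 and C8, with C8 as the methylene end. The third neighbour of C7 is N3, which bears the positive charge and is joined by a triple bond to C4. C4 has no hydrogen; its neighbours are N3 and its methyl group. The reactant is an open chain, neutral overall, with its two formal charges on neighbouring atoms. C4-C8 forms, and no bond breaks. The triple bond between N3 and C4 becomes a double bond, C2-C8 drops to a single bond, and C7-C2 rises to a double bond. The product is a ring of five atoms and carries no formal charge.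

As drawn, this reaction is a 1,5-electrocyclisation of a C-vinyl nitrile ylide; a card (the numbers of one class's reactions, counted together) of that class is counted over 42 such reactions that we have computed ourselves; without exception they start from a C-vinyl nitrile ylide with methyl on the nitrile carbon and a second group on the carbanion carbon. The setting: electronic energy, ωB97M-V/def2-TZVP//B3LYP-D3(BJ)/def2-SVP, the gas phase; a barrier is measured from the minimum at the reactant end of the path. The card's barriers have a median of 8.9 kcal/mol; eight of ten lie between 7.8 kcal/mol and 9.3 kcal/mol. Tried on its own members, each left out in turn, the median of the others misses the calculated barrier by 0.4 kcal/mol on the mean; 98% of these estimates lie within two kcal/mol. Left out in its turn, this reaction is given 8.9 kcal/mol. Computed for this reaction itself, the barrier is 9.0 kcal/mol. This reaction's barrier falls inside the span of eight of ten of the card's barriers. The estimate stands 0.1 kcal/mol too low, which is smaller than the 0.4 kcal/mol that the card errs by on the mean. At the saddle point, C4-C8 spans 2.41 Å to 2.47 Å over the card's middle eight tenths, is estimated at 2.43 Å and calculated at 2.44 Å.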